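The first thought on seeing `Clc1ccc([CH:4]=[N+:1]=[N-:8])cc1.C/[CH:9]=[CH:6]\C=O>>C[C@@H:9]1[C@@H:4](c2ccc(Cl)cc2)[N:1]=[N:8][C@@H:6]1C=O` goes to the ring that closes. The step drawn here, read from left to right, is a 1,3-dipolar cycloaddition of a diazo compound to an alkene. Partner A is `[N-:8]=[N+:1]=[CH:4]c1ccc(Cl)cc1`, which bears N1, C4 and N8, and partner B is `C/[CH:9]=[CH:6]\C=O`, which bears C6 and C9. C4 carries the chlorophenyl ring, and N1 stands between C4 and the terminal nitrogen N8. C9 carries the methyl group, and C6 carries the aldehyde group. Drawn on the right-hand side is a five-membered ring. Two bonds form, C4-C9 and N8-C6. C4-N1 drops to a single bond. C9-C6 drops to a single bond as well.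

The forecaster reasoned that C4 is the nucleophilic end of the dipole and N8 its electrophilic end. The forecaster argued that the aldehyde polarises the alkene and makes C9 the more strongly electron-depleted site. The two partners should be electronically complementary, so the barrier should be modest for a cycloaddition. The forecaster judged that the chloroaryl group on C4 and the methyl group on C9 would keep it from being very low. The transition state should be markedly asynchronous. The forecaster reasoned that C4-C9 would be the more advanced bond, with the nucleophilic carbon attacking the beta position. N8-C6 should lag, since nitrogen-carbon bond formation at the alpha carbon should be less developed at the saddle point. The forecaster concluded that both bonds would still be long at the saddle point, and that the transition state would lie early along the path. An exothermic ring-forming step should go with that position.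

The calculation locates a saddle point with a single imaginary frequency of 408i cm-1, and along the path the bonds change in one stage. How long are the new bonds there? The optimised structure has a C4-C9 distance of 2.10 Å at the transition state. The forecast of 2.20 Å for C4-C9 proved 0.10 Å too long, which counts as a hit. At the nitrogen end of the ring the same structure shows an N8-C6 distance of 2.37 Å. The forecast of 2.60 Å for N8-C6 proved 0.23 Å too long.

How far have the bonds come at this point? By bond order is meant the Wiberg bond order in the IAO basis, by charge the IAO charge, at B3LYP-D3(BJ)/def2-SVP. The saddle point carries a bond order of 0.43 for C4-C9 at the transition state and a bond order of 0.25 for N8-C6. Among the bonds already present in the partners, the same structure has a bond order of 1.19 for C4-N1, a bond order of 1.43 for C9-C6 and a bond order of 2.32 for N8-N1. C4-C9 has covered 45% of the way to its product bond order, and N8-C6 has covered 27% of the way to its product bond order. The two forming bonds have made 36% of their change in bond order on average. The blind forecast that the transition state would be early holds: the saddle point is early.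

Which way does charge move between the partners? The gap from the HOMO of partner B to the LUMO of partner A at B3LYP-D3(BJ)/def2-SVP, 5.1 eV, is larger than the gap from the HOMO of partner A to the LUMO of partner B at B3LYP-D3(BJ)/def2-SVP, 3.8 eV. Partner A has given up 0.16 e of charge at the transition state, and partner B has taken up 0.16 e of charge at the transition state.

The energies come next, and energies are given in electronic energy with zero-point energy at ωB97M-V/def2-TZVP//B3LYP-D3(BJ)/def2-SVP in the gas phase and a barrier is counted from the complex of the two partners, unless something else is named. What does each partner pay to reach its transition-state shape? The electronic distortion energy of partner A at B3LYP-D3(BJ)/def2-SVP in the gas phase, 19.4 kcal/mol, is larger than that of partner B, 9.3 kcal/mol. Against this cost stands an electronic interaction energy of -20.2 kcal/mol between the two distorted partners at the transition state at B3LYP-D3(BJ)/def2-SVP in the gas phase. The step as a whole comes with a reaction energy of -21.6 kcal/mol in electronic energy with zero-point energy between the minima at the two ends of the path at ωB97M-V/def2-TZVP//B3LYP-D3(BJ)/def2-SVP in the gas phase. Across the methods applied to these geometries, the barrier in electronic energy with zero-point energy above the complex of the two partners in the gas phase, always with the saddle point and the minima on both sides as optimised at B3LYP-D3(BJ)/def2-SVP, comes to 17.2 kcal/mol at B3LYP-D3(BJ)/def2-SVP, 15.6 kcal/mol at B3LYP-D3(BJ)/6-31G(d), 17.8 kcal/mol at B3LYP-D3(BJ)/def2-TZVP, 20.3 kcal/mol at M06-2X/def2-TZVP and 18.5 kcal/mol at ωB97M-V/def2-TZVP. The blind forecast of 12.0 kcal/mol for the barrier in electronic energy with zero-point energy above the complex of the two partners at ωB97M-V/def2-TZVP//B3LYP-D3(BJ)/def2-SVP in the gas phase proved 6.5 kcal/mol too low.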